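`C[Si](C)(C)[N:8]=[N+:7]=[N-:3].C/[CH:4]=[CH:9]\[N+](=O)[O-]`

Five atoms make up the ring in which the bonds change: N8, N7 and N3 from the azide, C4 and C9 from the alkene. As a synthetic chemist I start with what is on the page. The reaction as drawn is `C[Si](C)(C)[N:8]=[N+:7]=[N-:3].C/[CH:4]=[CH:9]\[N+](=O)[O-]>>C[Si](C)(C)[N:8]1[N:7]=[N:3][C@H:9]([N+](=O)[O-])[C@@H:4]1C`. The step drawn here, read from left to right, is a 1,3-dipolar cycloaddition of an azide to an alkene. On the left, N8 carries the trimethylsilyl group and is joined to N7, which is joined to N3, the bare end of the azide. The alkene has two carbons: C4 carries the methyl group and C9 carries the nitro group, and each of them keeps its one hydrogen on both sides of the arrow.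

Two bonds form, N8-C4 and N3-C9. Reading across, the carbon with the methyl group ends up bonded to the nitrogen with the silyl group, and the carbon with the nitro group ends up bonded to the bare end of the azide. N8-N7 drops to a single bond, and C4-C9 drops to a single bond. The product is a five-membered ring of three nitrogens and two carbons, and the silyl, methyl and nitro groups all hang from that ring.

What I want from the calculation is the height of the climb and the place of its top. Here the level is B3LYP-D3(BJ)/def2-SVP in the gas phase, energies are told in electronic energy and a barrier is measured from the complex of the two partners, save where something else is named, and by bond order is meant the Wiberg bond order in the IAO basis. The path has a single stage.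

The pairs to watch are N8 with C4 and N3 with C9. 4% of the way along the stretch of the path in which the bonds change, the electronic energy at B3LYP-D3(BJ)/def2-SVP in the gas phase lies 9.0 kcal/mol above the complex of the two partners; N8-C4 measures 2.41 Å (bond order 0.09), N3-C9 measures 2.62 Å (0.05).

Where does the transition state lie? The transition state is reached at 47% of the stretch of the path in which the bonds change, and judged by how far the bond changes have come, the transition state is early.

What are the distances N8-C4 and N3-C9 at that top? 47% of the way along the stretch of the path in which the bonds change, the electronic energy at B3LYP-D3(BJ)/def2-SVP in the gas phase lies 20.1 kcal/mol above the complex of the two partners; N8-C4 measures 2.01 Å (bond order 0.43), N3-C9 measures 2.15 Å (0.36).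

How high is that top? The climb comes out as a barrier of 20.1 kcal/mol at B3LYP-D3(BJ)/def2-SVP in the gas phase, in electronic energy, above the complex of the two partners. Beside it stands a barrier of 23.7 kcal/mol at ωB97M-V/def2-TZVP//B3LYP-D3(BJ)/def2-SVP in the gas phase, in electronic energy, above the complex of the two partners.

Then look at N8-C4 and N3-C9 once more. 99% of the way along the stretch of the path in which the bonds change, the electronic energy at B3LYP-D3(BJ)/def2-SVP in the gas phase lies 8.3 kcal/mol below the complex of the two partners; N8-C4 measures 1.53 Å (bond order 0.92), N3-C9 measures 1.56 Å (0.94). At 99% of that stretch the path is not yet at its end: the energy there lies 6.6 kcal/mol above the minimum at the product end of the path. The calculation gives the step a -14.9 kcal/mol reaction energy at B3LYP-D3(BJ)/def2-SVP in the gas phase, in electronic energy, between the minima at the two ends of the path.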